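What has to happen to the bonds in `O=[C:2]1[CH:9]=[C:5](C(F)(F)F)[C@@H:7]1Cl>>O=[C:2]=[CH:9]/[C:5](C(F)(F)F)=[CH:7]\Cl`? C2-C7 breaks, C2-C9 rises to a double bond, C5-C7 rises to a double bond, and C9-C5 drops to a single bond. Nothing joins atoms that were apart. C7 carries the chlorine and C5 the trifluoromethyl group. The four-membered ring of the reactant is gone in the product. As drawn, from left to right, this step is an electrocyclic ring opening of a cyclobutenone to a vinylketene.

Before anyone quotes a height for this change, three things have to be known. What kind of energy is meant? From which point is it counted? Does the height move when either choice moves?

Start with the terms of the count. Unless something else is named, an energy here is an electronic energy at ωB97M-V/def2-TZVP on geometries from B3LYP-D3(BJ)/def2-SVP in the gas phase, and a barrier is counted from the reactant at its lowest located minimum. On those terms the calculation gives a barrier of 34.4 kcal/mol in electronic energy above the reactant at its lowest located minimum at ωB97M-V/def2-TZVP//B3LYP-D3(BJ)/def2-SVP in the gas phase.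

That figure treats the nuclei as standing still. What do vibrations do to it? Zero-point energy is the energy of vibration that a molecule keeps even in its lowest vibrational state. The saddle point then has a barrier of 32.7 kcal/mol in electronic energy with zero-point energy above the reactant at its lowest located minimum at ωB97M-V/def2-TZVP//B3LYP-D3(BJ)/def2-SVP in the gas phase. Seen as a shift, going from electronic energy to electronic energy with zero-point energy at B3LYP-D3(BJ)/def2-SVP in the gas phase lowers the barrier, counted from the reactant at its lowest located minimum, by 1.7 kcal/mol. Next comes a barrier of 32.7 kcal/mol in enthalpy above the reactant at its lowest located minimum at ωB97M-V/def2-TZVP//B3LYP-D3(BJ)/def2-SVP in the gas phase.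

The treatment of the low modes and the standard state are two separate choices, and each has to be tested. One starting choice brings a barrier of 32.5 kcal/mol in free energy (harmonic, 1 atm) above the reactant at its lowest located minimum at ωB97M-V/def2-TZVP//B3LYP-D3(BJ)/def2-SVP in the gas phase. A change of standard state brings a barrier of 32.5 kcal/mol in free energy (harmonic, 1 M) above the reactant at its lowest located minimum at ωB97M-V/def2-TZVP//B3LYP-D3(BJ)/def2-SVP in the gas phase. The other treatment of the low modes yields a barrier of 32.6 kcal/mol in free energy (low modes after Grimme, 1 atm) above the reactant at its lowest located minimum at ωB97M-V/def2-TZVP//B3LYP-D3(BJ)/def2-SVP in the gas phase. Its partner at the other standard state is a barrier of 32.6 kcal/mol in free energy (low modes after Grimme, 1 M) above the reactant at its lowest located minimum at ωB97M-V/def2-TZVP//B3LYP-D3(BJ)/def2-SVP in the gas phase. Written as a shift once more, going from electronic energy to free energy (low modes after Grimme, 1 M) at B3LYP-D3(BJ)/def2-SVP in the gas phase lowers the barrier, counted from the reactant at its lowest located minimum, by 1.8 kcal/mol.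

The zero still needs a check. What does the count come to if it starts elsewhere? The calculation has a barrier of 34.4 kcal/mol in electronic energy above the minimum at the reactant end of the path at ωB97M-V/def2-TZVP//B3LYP-D3(BJ)/def2-SVP in the gas phase.

Where does the step lead? The step shows a reaction energy in electronic energy between the minima at the two ends of the path at B3LYP-D3(BJ)/def2-SVP in the gas phase that comes to -10.4 kcal/mol. The calculation reports a reaction energy in electronic energy between the minima at the two ends of the path at ωB97M-V/def2-TZVP//B3LYP-D3(BJ)/def2-SVP in the gas phase that comes to -7.1 kcal/mol.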